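Which groups sit on or next to the reacting atoms? The step as drawn is `C[Si](C)(C)Oc1cccc[c:9]1[N+:7]#[C-:6]>>C[Si](C)(C)Oc1cccc[c:9]1[C:6]#[N:7]`. The ring as drawn has six carbons, four of which each carry a hydrogen. C9 is one of the two remaining ring carbons, and it carries the isocyano group through N7, with C6 as the terminal carbon of that group. The ring carbon next to C9 bears an oxygen, and that oxygen carries a trimethylsilyl group.

What do the drawn charges say about the isocyano group? N7 bears a formal positive charge and C6 a formal negative charge, with a triple bond between the two atoms. In the product `C[Si](C)(C)Oc1ccccc1C#N`, the same two atoms make up a cyano group. They are still joined by a triple bond, and both are formally neutral.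

Which connections must change? In the reactant, N7 has two neighbours, C9 and C6, and C6 has one, N7. In the product the count reverses: C6 has two neighbours, C9 and N7, and N7 has one, C6. So C9-C6 forms and C9-N7 breaks. The two-atom unit stays on C9 and changes the end by which it is attached.

What stays as it was? The oxygen, the silicon and its three methyl groups appear unchanged on both sides, and so does the link from the oxygen to the ring. The two substituents remain on neighbouring ring carbons. Nothing leaves the molecule and nothing joins it, so reactant and product are isomers.

How high is the barrier to this change?

Energies are electronic, at B3LYP-D3(BJ)/def2-SVP; the barrier is counted from the minimum at the reactant end of the path; each number in a solvent rests on single points at the gas-phase geometries and is set against the gas phase; 0.5 kcal/mol or less counts as about the same. The calculation finds a barrier of 41.0 kcal/mol in the gas phase.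

In the conductor-like model acetonitrile raises the barrier by 0.3 kcal/mol and toluene raises it by 0.2 kcal/mol: both count as about the same as in the gas phase. In SMD acetonitrile lowers the barrier by 0.4 kcal/mol and toluene lowers it by 0.3 kcal/mol: both count as about the same as in the gas phase. Between the conductor-like model and SMD the barrier differs most for acetonitrile: by 0.7 kcal/mol, SMD's being the lower.

The charges are IAO charges. The labelled atoms are C9, the ring carbon that carries the group, N7, the nitrogen of the group, and C6, its terminal carbon; at C9, C9-C6 forms and C9-N7 breaks. The labelled atoms bear about as much charge, whatever its sign, at the transition state as at the reactant end of the path. In every 100 steps computed alike whose labelled atoms bear about as much charge, signs aside, at the transition state, acetonitrile in the conductor-like model lowers the barrier in 51, raises it in 16 and leaves it about the same in 33: this step belongs to the 33 with about the same barrier; in SMD acetonitrile leaves this step's barrier about the same.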